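Look at the two partners as drawn, the diene `[CH2:1]=[CH:8]/[CH:6]=[CH:4]/C` and the aldehyde `CN(C)C(=O)C[CH:2]=[O:3]`. The aldehyde carbon C2 carries a methylene that leads on to the dimethylamide group, and the aldehyde oxygen is O3. The diene end C1 is a bare methylene end. The other diene end, C4, carries the methyl group, and in the second diene, `C=CC=C`, a hydrogen stands in its place. Nothing else differs between the two reactions. The whole change as drawn is `C/[CH:4]=[CH:6]/[CH:8]=[CH2:1].CN(C)C(=O)C[CH:2]=[O:3]>>CN(C)C(=O)C[C@H:2]1[CH2:1][CH:8]=[CH:6][C@H:4](C)[O:3]1`. C1-C2 forms and C4-O3 forms, and a six-membered ring with oxygen in it closes. The methyl group sits right on an atom that gains a bond.

The forecaster reasoned that the diene would supply the electrons to the carbonyl. It reasoned that C1-C2 would run well ahead of C4-O3. The forecaster pictured positive charge collecting on C4, the carbon still waiting for its oxygen. A methyl group on C4 should steady that charge. The forecaster judged that the cost of a methyl group there would be small. It expected the methyl member to have the lower barrier. The forecaster thought that charge shared over three carbons would limit the gap.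

Here the level is ωB97M-V/def2-TZVP//B3LYP-D3(BJ)/def2-SVP in the gas phase, energies are told in electronic energy and a barrier is measured from the separated molecules, save where something else is named. On the direction of the effect, the blind forecast that the methyl member would have the lower barrier holds: the barrier in electronic energy above the separated molecules at ωB97M-V/def2-TZVP//B3LYP-D3(BJ)/def2-SVP in the gas phase for the hydrogen member, 23.7 kcal/mol, is higher than that for the methyl member, 20.2 kcal/mol. The blind forecast of 1.5 kcal/mol for the gap by which the methyl member would lie below the other, both barriers taken in electronic energy above the separated molecules at ωB97M-V/def2-TZVP//B3LYP-D3(BJ)/def2-SVP in the gas phase, came out 2.0 kcal/mol too small, which counts as a hit. Between the two dienes, the barrier in electronic energy above the separated molecules at ωB97M-V/def2-TZVP//B3LYP-D3(BJ)/def2-SVP in the gas phase of the methyl member lies 3.5 kcal/mol below that of the hydrogen member.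

Now the two transition states. Charges are IAO charges and bond orders are Wiberg bond orders in the IAO basis, at B3LYP-D3(BJ)/def2-SVP. The methyl group stands on C4. The bond to ask about next is C4-O3. At its carbon end, the charge on C4 at the transition state of the hydrogen member, -0.13 e, is more negative than that at the transition state of the methyl member, 0.03 e. At its oxygen end, the charge on O3 at the transition state of the hydrogen member, -0.46 e, is more positive than that at the transition state of the methyl member, -0.49 e. Setting the two forming bonds of the methyl member side by side, at the transition state of the methyl member, C1-C2 is further along than C4-O3. On how evenly the bonds change, the synchronicity at the transition state of the methyl member, 0.79, is smaller than that at the transition state of the hydrogen member, 0.85. The transition state is central in both members. The two members are about the same in the mean share of their change in bond order that the two forming bonds have made, the charge on C1 and the charge on C2, all at the transition state.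

At the product end of the step, the reaction energy in electronic energy between the separate, relaxed molecules of the two sides at ωB97M-V/def2-TZVP//B3LYP-D3(BJ)/def2-SVP in the gas phase for the hydrogen member, -28.3 kcal/mol, and that for the methyl member, -28.8 kcal/mol, are about the same. In the calculation, finally, the barrier in electronic energy above the separated molecules at B3LYP-D3(BJ)/def2-SVP in the gas phase for the hydrogen member, 17.2 kcal/mol, is higher than that for the methyl member, 14.1 kcal/mol.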